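`C[O:3][C:8][CH2:5]c1cccc(C(F)(F)F)c1`

H5-C5 and H5-C8 are the bonds at stake in `C[O:3][C:8][CH2:5]c1cccc(C(F)(F)F)c1>>C[O:3]/[CH:8]=[CH:5]\c1cccc(C(F)(F)F)c1`. H5-C5 breaks and H5-C8 forms. In the reactant C8 is bonded to O3 and C5 alone, and C5 carries the ring with the trifluoromethyl group. C5-C8 rises to a double bond, and in the product the former H5 is bonded to C8. As drawn, from left to right, this step is a 1,2-shift of hydrogen in a singlet carbene.

What, then, is the barrier of this step? Which number stands for it, once the kind of energy and the starting point of the count are left open?

As common ground for all that comes, the level is ωB97M-V/def2-TZVP//B3LYP-D3(BJ)/def2-SVP in the gas phase and the energies are given in electronic energy, unless something else is named; a barrier is counted from the reactant at its lowest located minimum. Reaching the saddle point takes a barrier in electronic energy above the reactant at its lowest located minimum at ωB97M-V/def2-TZVP//B3LYP-D3(BJ)/def2-SVP in the gas phase that comes to 25.1 kcal/mol.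

Does this number move when the bare electronic energy gives way to the other kinds? The next kind on the ladder gives a barrier in electronic energy with zero-point energy above the reactant at its lowest located minimum at ωB97M-V/def2-TZVP//B3LYP-D3(BJ)/def2-SVP in the gas phase that comes to 22.7 kcal/mol. Next stands a barrier in enthalpy above the reactant at its lowest located minimum at ωB97M-V/def2-TZVP//B3LYP-D3(BJ)/def2-SVP in the gas phase that comes to 22.5 kcal/mol. Then comes a barrier in free energy (harmonic, 1 atm) above the reactant at its lowest located minimum at ωB97M-V/def2-TZVP//B3LYP-D3(BJ)/def2-SVP in the gas phase that comes to 23.4 kcal/mol. A different treatment of the low modes gives a barrier in free energy (low modes after Grimme, 1 atm) above the reactant at its lowest located minimum at ωB97M-V/def2-TZVP//B3LYP-D3(BJ)/def2-SVP in the gas phase that comes to 23.1 kcal/mol.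

The standard state of a free energy for dissolved species is the fixed concentration to which each species is referred. What happens to these two free energies at such a reference? Moved to it, they appear as a barrier in free energy (harmonic, 1 M) above the reactant at its lowest located minimum at ωB97M-V/def2-TZVP//B3LYP-D3(BJ)/def2-SVP in the gas phase that comes to 23.4 kcal/mol and a barrier in free energy (low modes after Grimme, 1 M) above the reactant at its lowest located minimum at ωB97M-V/def2-TZVP//B3LYP-D3(BJ)/def2-SVP in the gas phase that comes to 23.1 kcal/mol.

From where is the barrier counted? Back with the bare electronic energy, a second start of the count gives a barrier in electronic energy above the minimum at the reactant end of the path at ωB97M-V/def2-TZVP//B3LYP-D3(BJ)/def2-SVP in the gas phase that comes to 24.6 kcal/mol.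

Where does the step lead? The step has a -46.6 kcal/mol reaction energy in electronic energy between the minima at the two ends of the path at ωB97M-V/def2-TZVP//B3LYP-D3(BJ)/def2-SVP in the gas phase. The step also shows a -51.7 kcal/mol reaction energy in electronic energy between the minima at the two ends of the path at B3LYP-D3(BJ)/def2-SVP in the gas phase.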